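The step reads `[Pd+:2](<-[OH:5][B-:6]1([c:4]2ccc(cc2)F)OCCO1)([c:1]1cnc2n1cc(-c1ccccc1)c(c2)[C@@H](Nc1c(C#N)c(N)ncn1)C)<-[P:3](C)(c1ccccc1)C>>[Pd:2](<-[OH:5][B:6]1OCCO1)([c:4]1ccc(F)cc1)(<-[P:3](c1ccccc1)(C)C)[c:1]1cnc2n1cc(-c1ccccc1)c(c2)[C@@H](Nc1c(c(N)ncn1)C#N)C`, and Pd2-C4 forms and C4-B6 breaks. The step is an aryl transfer from boron to palladium (a transmetalation). Pd2 carries dimethylphenylphosphine through P3, and C1 belongs to the fused imidazopyridine, whose side chain carries the amino cyano pyrimidine. The hydroxyl oxygen O5 donates to Pd2 and stays bonded to B6, which holds the para-fluorophenyl ring through C4 and closes a glycol ring through its other two oxygens. C4 already touches Pd2 at the start, though the drawing shows no bond between the two. A neural network potential named OrbMol v2 provided both energies and geometries.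

The forecaster read the start as a cationic palladium centre held by a zwitterion-like contact, with the boronate offering O5 to Pd2 and C4 already leaning on the metal. Much of the reorganisation seemed prepaid to the forecaster, as no ligand had to leave and the ring through Pd2, O5, B6 and C4 already existed. The electron-poor metal and the electron-rich boronate carbon suggested an easy slide of the C4-B6 sigma pair onto Pd2, with the para fluorine costing little and the glycol ester making boron a fairly good leaving partner, though the phosphine opposite C4 was thought to slow the approach somewhat. The forecaster therefore pictured a modest barrier and a saddle point somewhat early to middle, with C4 bridging and its ring tilted roughly perpendicular to the coordination plane. For the end of the step, the forecaster foresaw a neutral diaryl palladium with the two aryls cis and the hydroxyl weakly held on Pd2 opposite C1. Charge neutralisation and a strong bond from metal to aryl seemed likely to outweigh the lost bond between carbon and boron and the weakened oxygen donation, which led the forecaster to clear exothermicity.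

The calculation located both minima and the saddle point between them. Around Pd2, C4 faces P3 and O5 faces C1 at the transition state. Pd2-C4 is 2.32 Å before the step, 2.12 Å in the transition state and 2.03 Å after the step, and C4-B6 is 1.64 Å before the step and 1.99 Å in the transition structure. The guess for the forming bond at the transition state, 2.20 Å, lay 0.08 Å too long, and the guess of 1.90 Å for the breaking bond at the transition state lay 0.09 Å too short. The departing fragment follows the same course: before the step the total of the angles between the oxygens at B6 is 325°, at the saddle point 341°, after the step 360°. B6-O5 moves from 1.57 Å before the step to 1.47 Å at the saddle point and to 1.39 Å after the step. The remaining geometry completes the picture: before the step Pd2-P3 is 2.24 Å, at the transition state 2.31 Å, after the step 2.38 Å. The angle C1-Pd2-O5 reads 171° in the transition state, against 176° before the step and 177° after the step.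

Values are gas-phase electronic energy, measured from the first minimum, unless said otherwise. The path requires a climb of 11.9 kcal/mol in electronic energy to the saddle point. The path was followed from one starting conformer. The forecast of 10.0 kcal/mol for the barrier in electronic energy came out 1.9 kcal/mol too low. Thermal corrections give 11.6 kcal/mol as the free energy of activation at 298 K (Grimme's treatment of low modes). The potential imitates ωB97M-V with def2-TZVPD. The second minimum sits 1.5 kcal/mol below the first in electronic energy, and the free energy of the step at 298 K comes to -1.8 kcal/mol. The guess for end minus start in electronic energy, -16.0 kcal/mol, was 14.5 kcal/mol too low. The same saddle point also sets a barrier of 13.4 kcal/mol in electronic energy for the way back. Only this step of the coupling was computed, starting from the bound boronate.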